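Which bonds do you have to make and break in `F[C:6]F.C[C:4](C1CC1)=[CH2:9]>>C[C@:4]1(C2CC2)[C:6](F)(F)[CH2:9]1`? The step drawn here, read from left to right, is an addition of a singlet carbene to an alkene (cyclopropanation). You make two new bonds, C6-C9 and C6-C4, and you break none outright, while C9-C4 drops to a single bond. What are the molecules on the left? You have `F[C:6]F`, difluorocarbene, whose C6 carries two fluorines and nothing else. Beside it stands `[CH2:9]=[C:4](C)C1CC1`, an alkene with C4 and C9 as its double-bond carbons. What sits at those two atoms? C4 bears a methyl group and a cyclopropyl group, and C9 is a methylene end with two hydrogens. And on the right? You find `C[C@@:4]1(C2CC2)[CH2:9][C:6]1(F)F`, a cyclopropane built from C4, C6 and C9. In that product C4 is a stereocentre, drawn with one configuration.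

The comparison is of electronic energies in the gas phase; the geometries come from B3LYP-D3(BJ)/def2-SVP and stay the same at both levels; a reaction energy is the difference between the separate, relaxed molecules of the two sides. For this step the calculation gives a reaction energy of -51.5 kcal/mol at B3LYP/def2-SVP and of -55.0 kcal/mol at B3LYP-D3(BJ)/def2-SVP; that is a shift of -3.5 kcal/mol. Within the class, over 134 counted steps, the same change of level shifts the reaction energy by -4.2 kcal/mol in the median, by -7.1 kcal/mol to -3.4 kcal/mol in eight of ten; this step is among those counted and lies inside that span. For a further step of this class, the class's rule gives that step's reaction energy at B3LYP-D3(BJ)/def2-SVP as the one at B3LYP/def2-SVP less 4.2 kcal/mol, allowing 2.9 kcal/mol (how far that span reaches from its median); that margin is on the change of level alone. For this step the rule yields -51.5 kcal/mol less 4.2 kcal/mol, that is -55.7 kcal/mol, where B3LYP-D3(BJ)/def2-SVP gives -55.0 kcal/mol; the difference, 0.7 kcal/mol, is inside the margin.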